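What happens to the barrier of this step when one set of geometries is treated by two kinds of calculation, and what allowance belongs on a next step of its kind?

Start with the groups in the drawing, `C/[C:9](=[CH:2]/[CH:6]=[N:8]/C1CC1)[O:4][SiH:3](C)C>>C[C:9](/[CH:2]=[CH:6]\[N:8](C1CC1)[SiH:3](C)C)=[O:4]`: Si3 bears a hydrogen and two methyl groups and sits on O4, C9 bears O4 and a methyl group, and N8 bears a cyclopropyl group.

As drawn, from left to right, this step is a 1,5-shift of a silyl group from oxygen to nitrogen.

The reactant is a silyl enol ether whose alkene carbon C2 is joined to the imine carbon C6. Between O4 and N8 stand C9, C2 and C6. At silicon, N8-Si3 forms and O4-Si3 breaks. Across the atoms between them, C9-O4 rises to a double bond, C6-C2 rises to a double bond, N8-C6 drops to a single bond and C2-C9 drops to a single bond. The product is a methyl ketone with O4 as its carbonyl oxygen on C9, and a silyl enamine in which N8 now bears Si3 beside its cyclopropyl group.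

Electronic energies in the gas phase, barriers from the reactant at its lowest located minimum; both levels on geometries from B3LYP-D3(BJ)/def2-SVP.

5.7 kcal/mol at B3LYP-D3(BJ)/def2-SVP, 6.7 kcal/mol at B3LYP-D3(BJ)/def2-TZVP: this step's barrier moves by +1.0 kcal/mol between the two.

Among the 64 steps of its class computed alike the median move is +1.1 kcal/mol; between +0.7 kcal/mol and +3.0 kcal/mol lie eight of ten: this step lies inside that span.

A median move of +1.1 kcal/mol is less than the scatter around it: the allowance counts for more than the median; for a next step computed alike expect the barrier at B3LYP-D3(BJ)/def2-TZVP within 1.9 kcal/mol of its barrier at B3LYP-D3(BJ)/def2-SVP plus the class's median: it held in eight of ten or more of these steps.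

1.0 kcal/mol is this step's miss with nothing added, 0.1 kcal/mol its miss with the median added (5.7 kcal/mol gives 6.8 kcal/mol, against 6.7 kcal/mol at B3LYP-D3(BJ)/def2-TZVP); the second is within the allowance.

The 64 steps counted include this step.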